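How does `CC(=O)C=[N+]=[N-]` add to `C#CC(OC)OC`: which end of the first molecule goes to which alkyne carbon, and how high are the barriers?

Let us start with what the drawings show. In `CC(=O)[CH:1]=[N+:9]=[N-:6]`, C1 carries one hydrogen and an acetyl group, and it is double-bonded to N9, which bears the formal plus charge. N9 is double-bonded in turn to N6, the terminal nitrogen, which bears the formal minus charge. In `COC(OC)[C:7]#[CH:5]`, the triple bond joins C7 and C5. C7 carries the dimethoxymethyl group, and C5 carries a hydrogen.

The reacting ends of the first molecule are C1 and N6, and those of the second are C5 and C7, which allows two pairings. The first pairing is `CC(=O)[CH:1]=[N+:9]=[N-:6].COC(OC)[C:7]#[CH:5]>>COC(OC)[C:7]1=[CH:5][C@H:1](C(C)=O)[N:9]=[N:6]1`, where C1-C5 forms and N6-C7 forms. We call it the substituted carbon at nitrogen path, as C7, the carbon with the group on it, ends up bonded to nitrogen. The second pairing is `CC(=O)[CH:1]=[N+:9]=[N-:6].COC(OC)[C:7]#[CH:5]>>COC(OC)[C:7]1=[CH:5][N:6]=[N:9][C@@H:1]1C(C)=O`, where C1-C7 forms and N6-C5 forms. We call it the substituted carbon at carbon path. Each drawn product is a ring of five atoms: C1, N9, N6 and the two alkyne carbons. In each, C1-N9 drops to a single bond, and the triple bond between C5 and C7 is left as a double bond in the ring.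

Now, what would one expect from the structures alone? The forecaster reasoned that C1 was the electron-rich end of the dipole. It reasoned that this nucleophilic carbon would seek the alkyne carbon that was more electron-poor and had the larger orbital lobe. The acetal group on C7 was thought to pull electron density by induction. The forecaster judged that the bare terminus C5 would therefore be the carbon to accept C1. The forecaster expected that N6 would then close onto C7. The forecaster argued that the acetyl group on C1 and the acetal group on C7 would be forced toward each other if C1 bonded to C7. Pairing C1 with C5 would put the two groups on opposite corners of the forming ring. The forecaster expected that the substituted carbon at nitrogen path would have the lower barrier.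

Unless the sentence names something else, read every energy as electronic energy at ωB97M-V/def2-TZVP on geometries from B3LYP-D3(BJ)/def2-SVP in the gas phase and every barrier as measured from the separated molecules. On the two barriers, the blind forecast that the substituted carbon at nitrogen path would have the lower barrier does not hold: the barrier in electronic energy above the separated molecules at ωB97M-V/def2-TZVP//B3LYP-D3(BJ)/def2-SVP in the gas phase on the substituted carbon at nitrogen path, 16.0 kcal/mol, and that on the substituted carbon at carbon path, 15.4 kcal/mol, are about the same.

Let us now look at the two saddle points themselves. In each optimised structure the reacting atoms form a ring of five atoms. Each is also s-trans: the carbonyl oxygen of the acetyl group lies on the side of its bond to C1 away from C1-N9.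

To follow the new bonds we need one convention: by bond order is meant the Wiberg bond order in the IAO basis, by charge the IAO charge, at B3LYP-D3(BJ)/def2-SVP. In the calculation, C1-C5 has covered 32% of the way to its product bond order at the transition state of the substituted carbon at nitrogen path, and N6-C7 has covered 25% of the way to its product bond order. Over on the other pairing, C1-C7 has covered 30% of the way to its product bond order at the transition state of the substituted carbon at carbon path, and N6-C5 has covered 27% of the way to its product bond order. Put in words for the pair, the transition state is early in both paths.

Computed side by side, the barrier in electronic energy above the separated molecules at ωB97M-V/def2-TZVP//B3LYP-D3(BJ)/def2-SVP in the gas phase of the substituted carbon at carbon path and that of the substituted carbon at nitrogen path lie 0.6 kcal/mol apart, which counts as about the same. The substituted carbon at carbon path and the substituted carbon at nitrogen path lie too close to name a winner.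

What about the charges at these saddle points? For the atoms of the dipole, the two paths are about the same in the charge on C1 and the charge on N6, all at the transition state. On the alkyne carbons, the substituted carbon at nitrogen path has a charge of -0.22 e on C5 at the transition state of the substituted carbon at nitrogen path and a charge of -0.08 e on C7. The substituted carbon at carbon path has a charge of -0.23 e on C5 at the transition state of the substituted carbon at carbon path and a charge of -0.07 e on C7.

And the two ring products? Here the reaction energy in electronic energy between the separate, relaxed molecules of the two sides at ωB97M-V/def2-TZVP//B3LYP-D3(BJ)/def2-SVP in the gas phase on the substituted carbon at nitrogen path, -50.9 kcal/mol, and that on the substituted carbon at carbon path, -51.8 kcal/mol, are about the same.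

Finally, you can put the same question to the method that supplied the geometries: the barrier in electronic energy above the separated molecules at B3LYP-D3(BJ)/def2-SVP in the gas phase on the substituted carbon at carbon path, 10.3 kcal/mol, is lower than that on the substituted carbon at nitrogen path, 12.2 kcal/mol.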